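Student: If I take the barrier of this step to other levels of theory, how far does the number differ?

Tutor: Start with the structures as drawn: `CC(=O)[c:6]1nc[cH:8][n:2][n:4]1.CCOC(=O)C[C:9]#[CH:7]>>CCOC(=O)C[c:9]1[c:6](C(C)=O)nc[cH:8][cH:7]1.[N:2]#[N:4]`. On the left, the six-membered ring of `CC(=O)[c:6]1nc[cH:8][n:2][n:4]1` holds three nitrogen atoms. C6 carries the acetyl group and has N4 as a ring neighbour. C8 carries a hydrogen and has N2 as a ring neighbour, and N2 and N4 are bonded to each other. In the partner `[CH:7]#[C:9]CC(=O)OCC`, C9 carries the methylene group that leads to the ester group, and C7 is the terminal carbon with its hydrogen.

Now read across the arrow. C6-C9 and C8-C7 are the new bonds, C6-N4 and N2-C8 are lost, and N2 and N4 leave as `N#N`. The ring of `CCOC(=O)C[c:9]1[cH:7][cH:8]cn[c:6]1C(C)=O` has six members with one nitrogen atom among them, and it carries the acetyl group on C6 and the ester side chain on C9. The step drawn here, read from left to right, is a Diels-Alder reaction of a triazine or pyridazine with an alkyne in which dinitrogen leaves in the same kinetic step. From the saddle point the path followed at this level leads down to the aromatic ring and dinitrogen and passes the bicyclic adduct's geometry without stopping at a minimum.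

The saddle point and the minima on both sides were optimised at B3LYP-D3(BJ)/def2-SVP, and every other level here is a single point on those geometries. That leaves three open questions. What does a change of level do to the barrier of this step? How high is the barrier at each level? And what becomes of the reaction energy?

One convention comes in here: energies are given in electronic energy at B3LYP-D3(BJ)/def2-SVP in the gas phase and a barrier is counted from the separated molecules, unless something else is named.

Begin with B3LYP/6-31G(d). From B3LYP-D3(BJ)/def2-SVP to B3LYP/6-31G(d)//B3LYP-D3(BJ)/def2-SVP the barrier, counted from the separated molecules, rises by 11.0 kcal/mol; both barriers are in electronic energy in the gas phase. The next level to take is ωB97X-D/def2-TZVP. From B3LYP-D3(BJ)/def2-SVP to ωB97X-D/def2-TZVP//B3LYP-D3(BJ)/def2-SVP the barrier, counted from the separated molecules, rises by 8.5 kcal/mol; both barriers are in electronic energy in the gas phase.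

Those are the shifts, and the barriers themselves come next, in the same order of levels. With the saddle point and the minima on both sides kept as optimised at B3LYP-D3(BJ)/def2-SVP, the barrier in electronic energy above the separated molecules in the gas phase comes to 13.4 kcal/mol at B3LYP-D3(BJ)/def2-SVP, 24.4 kcal/mol at B3LYP/6-31G(d) and 21.9 kcal/mol at ωB97X-D/def2-TZVP.

The remaining question leaves the saddle point aside and looks only at the two ends of the path, the molecules on the left of the arrow and those on the right. For the geometry's own level, the calculation has a reaction energy that comes to -107.4 kcal/mol between the separate, relaxed molecules of the two sides, in electronic energy at B3LYP-D3(BJ)/def2-SVP in the gas phase. Next comes a reaction energy that comes to -101.6 kcal/mol between the separate, relaxed molecules of the two sides, in electronic energy at B3LYP/6-31G(d)//B3LYP-D3(BJ)/def2-SVP in the gas phase. The third entry is a reaction energy that comes to -106.3 kcal/mol between the separate, relaxed molecules of the two sides, in electronic energy at ωB97X-D/def2-TZVP//B3LYP-D3(BJ)/def2-SVP in the gas phase.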